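`[CH:8]#[N+:3][O-:2].C[C:4](C)=[N:5]C(F)(F)F>>C[C:4]1(C)[O:2][N:3]=[CH:8][N:5]1C(F)(F)F`

`Br[C:8]#[N+:3][O-:2].C[C:4](C)=[N:5]C(F)(F)F>>C[C:4]1(C)[O:2][N:3]=[C:8](Br)[N:5]1C(F)(F)F`

Read from left to right, both reactions drawn here are of one class: each is a 1,3-dipolar cycloaddition of a nitrile oxide to an imine.

One swap separates the two drawings: the substituent on C8 of the nitrile oxide is hydrogen in the hydrogen member and bromine in the bromo member. That substituent sits directly on a reacting atom: C8 is one end of a new bond, C8-N5. The nitrile oxide itself is a three-atom chain, with C8 triple-bonded to N3 and N3 singly bonded to O2, a formal plus on N3 and a formal minus on O2. The imine partner is identical in both members: C4 carries two methyl groups and a double bond to N5, and N5 carries the trifluoromethyl group. Two bonds form in both members: C8-N5 and O2-C4. Nothing is drawn as breaking outright. C8-N3 goes from triple to double as drawn, and N5-C4 drops to a single bond. The formal charges on N3 and O2 are gone in the drawn products. Each product is a ring of five atoms, running C4, O2, N3, C8, N5 and back to C4. C4 keeps its two methyl groups, and N5 its trifluoromethyl group. C8 carries hydrogen in the hydrogen member's product and bromine in the bromo member's product.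

The zero of both barriers is the separated molecules; no lower barrier is named where the two lie within 1.0 kcal/mol; the geometries come from B3LYP-D3(BJ)/def2-SVP for both levels; the kind of energy and the medium stay the same throughout: electronic energy, in the gas phase.

At B3LYP/def2-SVP the barrier is 15.0 kcal/mol for the hydrogen member and 12.8 kcal/mol for the bromo member; the bromo member's is the lower by 2.2 kcal/mol.

At B3LYP-D3(BJ)/def2-SVP, the hydrogen member has a barrier of 8.8 kcal/mol and the bromo member one of 5.0 kcal/mol; the gap is 3.8 kcal/mol, and the lower barrier is the bromo member's.

The hydrogen member's barrier moves by -6.2 kcal/mol from B3LYP/def2-SVP to B3LYP-D3(BJ)/def2-SVP, the bromo member's by -7.8 kcal/mol; the bromo member's barrier less the hydrogen member's makes a gap of -2.2 kcal/mol before the change and of -3.8 kcal/mol after, a move of 1.6 kcal/mol.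

With 70 pairs of 61 reactions of this class counted, the median size of a barrier's move is 7.5 kcal/mol, that of a gap's move 1.1 kcal/mol; 1.8 kcal/mol or less is the move of eight gaps in ten; 50 of the pairs have a gap that is called at B3LYP/def2-SVP: at B3LYP-D3(BJ)/def2-SVP the order is kept in 47 of these, turned round in none and too close to call in 3; this pair is one of those counted.

Should a further pair of this class come up, carry the gap over from B3LYP/def2-SVP to B3LYP-D3(BJ)/def2-SVP unchanged and allow 1.8 kcal/mol, which covers eight cases of ten; the barriers themselves move at least twice as far: 7.5 kcal/mol in the median against 1.1 kcal/mol; none of these numbers says how accurate either level is.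

Worked on this pair: a move of 1.6 kcal/mol, within the allowance of 1.8 kcal/mol; the order of the two holds, with the bromo member the lower at B3LYP/def2-SVP as at B3LYP-D3(BJ)/def2-SVP.

How often such an estimate holds was counted on some computed cases of the class; for further cases it may hold less often.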